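Start with nothing but the drawing: `Cc1ccc([C:5](/[CH:3]=[C:2](/C)[O:4][C:9](C)=O)=[O:7])cc1>>Cc1ccc(/[C:5](=[CH:3]/[C:2](C)=[O:4])[O:7][C:9](C)=O)cc1`. On the left, C2 carries a methyl group and the oxygen O4, and O4 carries the acetyl carbon C9. C5 carries the aryl ring and the carbonyl oxygen O7, and C3, with its one hydrogen, links C2 to C5. The step drawn here, read from left to right, is a 1,5-shift of an acyl group between the two oxygens of an enol ester of a 1,3-dicarbonyl compound. What has to change? O7-C9 forms and O4-C9 breaks; C2-O4 rises to a double bond, O7-C5 drops to a single bond, C5-C3 rises to a double bond and C3-C2 drops to a single bond.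

What can be argued before any number is in hand? The forecaster reasoned that C9 would have to turn tetrahedral while charge built up on it and on the departing O4. It reasoned that the gas phase would stabilize that separation of charge poorly, so it expected a demanding transfer. The forecaster judged conjugation of the aryl ring with a carbonyl to be worth slightly more than conjugation with the alkene of an enol ester. It reasoned that the methyl ketone would be marginally less stabilized, so the product should lie uphill of the reactant.

How high is the saddle point, then, and on what scale? Unless something else is named, an energy here is an electronic energy at ωB97M-V/def2-TZVP on geometries from B3LYP-D3(BJ)/def2-SVP in the gas phase, and a barrier is counted from the reactant at its lowest located minimum. The calculation finds a 13.6 kcal/mol barrier in electronic energy above the reactant at its lowest located minimum at ωB97M-V/def2-TZVP//B3LYP-D3(BJ)/def2-SVP in the gas phase. The blind forecast of 30.0 kcal/mol for the barrier in electronic energy above the reactant at its lowest located minimum at ωB97M-V/def2-TZVP//B3LYP-D3(BJ)/def2-SVP in the gas phase was 16.4 kcal/mol too high.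

Is that bare figure the whole answer? Zero-point energy comes in next, and the step then shows a 12.9 kcal/mol barrier in electronic energy with zero-point energy above the reactant at its lowest located minimum at ωB97M-V/def2-TZVP//B3LYP-D3(BJ)/def2-SVP in the gas phase. Enthalpy brings a 12.5 kcal/mol barrier in enthalpy above the reactant at its lowest located minimum at ωB97M-V/def2-TZVP//B3LYP-D3(BJ)/def2-SVP in the gas phase. What, though, is being asked for when a rate is at stake? The free energy of activation is the free energy of the saddle point minus that of the reactant, each taken at a given temperature and standard state. Here the step has a 12.9 kcal/mol barrier in free energy (harmonic, 1 atm) above the reactant at its lowest located minimum at ωB97M-V/def2-TZVP//B3LYP-D3(BJ)/def2-SVP in the gas phase. What does the treatment of low modes do? The answer is a 13.0 kcal/mol barrier in free energy (low modes after Grimme, 1 atm) above the reactant at its lowest located minimum at ωB97M-V/def2-TZVP//B3LYP-D3(BJ)/def2-SVP in the gas phase. And the standard state? The two remaining entries are a 12.9 kcal/mol barrier in free energy (harmonic, 1 M) above the reactant at its lowest located minimum at ωB97M-V/def2-TZVP//B3LYP-D3(BJ)/def2-SVP in the gas phase and a 13.0 kcal/mol barrier in free energy (low modes after Grimme, 1 M) above the reactant at its lowest located minimum at ωB97M-V/def2-TZVP//B3LYP-D3(BJ)/def2-SVP in the gas phase.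

Does the answer depend on the method? Keep the geometries and change the level. On the geometries optimised at B3LYP-D3(BJ)/def2-SVP, the saddle point's and those of the minima on both sides, the barrier in electronic energy above the reactant at its lowest located minimum in the gas phase comes to 11.8 kcal/mol at B3LYP-D3(BJ)/def2-SVP, 11.3 kcal/mol at B3LYP-D3(BJ)/6-31G(d), 15.5 kcal/mol at M06-2X/6-31G(d), 11.6 kcal/mol at PBE0-D3(BJ)/def2-SVP and 13.6 kcal/mol at ωB97M-V/def2-TZVP. What does each change amount to, taken singly? Going from B3LYP-D3(BJ)/def2-SVP to B3LYP-D3(BJ)/6-31G(d)//B3LYP-D3(BJ)/def2-SVP, in electronic energy in the gas phase, moves the barrier, counted from the reactant at its lowest located minimum, by 0.6 kcal/mol, which counts as about the same. Going from B3LYP-D3(BJ)/def2-SVP to PBE0-D3(BJ)/def2-SVP//B3LYP-D3(BJ)/def2-SVP, in electronic energy in the gas phase, moves the barrier, counted from the reactant at its lowest located minimum, by 0.3 kcal/mol, which counts as about the same. Going from B3LYP-D3(BJ)/def2-SVP to M06-2X/6-31G(d)//B3LYP-D3(BJ)/def2-SVP, in electronic energy in the gas phase, raises the barrier, counted from the reactant at its lowest located minimum, by 3.7 kcal/mol.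

Where does the step lead? The path ends with a reaction energy in electronic energy between the minima at the two ends of the path at ωB97M-V/def2-TZVP//B3LYP-D3(BJ)/def2-SVP in the gas phase that comes to 0.4 kcal/mol. The geometry's own level has a reaction energy in electronic energy between the minima at the two ends of the path at B3LYP-D3(BJ)/def2-SVP in the gas phase that comes to 0.2 kcal/mol. The two sides also show a reaction energy in electronic energy between the separate, relaxed molecules of the two sides at ωB97M-V/def2-TZVP//B3LYP-D3(BJ)/def2-SVP in the gas phase that comes to 0.4 kcal/mol. On the balance of the two sides, the blind forecast of 1.5 kcal/mol for the reaction energy in electronic energy between the separate, relaxed molecules of the two sides at ωB97M-V/def2-TZVP//B3LYP-D3(BJ)/def2-SVP in the gas phase was 1.1 kcal/mol too high, which counts as a hit.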